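Which bonds change in this three-membered ring, and what does the barrier of the step come to?

Start with the groups on the reacting atoms in `CO[C:8]1([C:5]#N)[NH:9][CH:7]1N>>[H]/[N:9]=[C:8](/OC)[CH:7](N)[C:5]#N`: C8 carries a methoxy group and a cyano group whose carbon is C5, and its neighbour C7 carries an amino group and one hydrogen. In this step a carbon-carbon bond forms, a carbon-carbon bond breaks, a carbon-nitrogen bond breaks and a carbon-nitrogen single bond becomes a double bond; the steps of its class, steps that start from one molecule, taken from two public data sets and computed anew, all share this pattern of bonds between the same elements. Of a structure only the changing bonds, and which of them have an atom in common, decide on membership; 10 non-hydrogen atoms is the largest member's size.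

Now to this molecule. C7, C8 and N9 make up a three-membered ring, and N9 bears one hydrogen. C8 has four neighbours and none of them is a hydrogen: the methoxy oxygen, C5, N9 and C7. Reactant and product are isomers, and neither carries a formal charge. Of the ring bonds, C7-N9 breaks, and the ring opens there. C8-C5 breaks as well, so the cyano group is lost from C8. C7-C5 forms as the new bond to that same cyano carbon. C8-N9, a single bond in the reactant, rises to a double bond. At the saddle point the reacting atoms form a ring of four atoms. What is new in the product is an open chain: C7 now bears the cyano group, and C8 is an imine carbon.

B3LYP-D3(BJ)/def2-SVP for energies, geometries and harmonic frequencies alike, an ideal gas at 298.15 K and 1 atm; in this class one molecule passes through the saddle point, and barriers count from the minimum at the reactant end of the path. To the electronic barrier are added the changes in zero-point energy and thermal enthalpy and the entropy term, which is minus the temperature times the change in entropy. A correction of -3.3 kcal/mol leads from this step's barrier of 45.0 kcal/mol in electronic energy to 41.7 kcal/mol in free energy. -1.4 kcal/mol is the entropy term by itself: translation and nearly all rotation of the single molecule carry through to the saddle point unchanged. In the 151 steps counted for this class the median correction is -3.0 kcal/mol, four in five from -4.1 kcal/mol to -1.5 kcal/mol; this step's correction lies inside that range. With only the electronic barrier of a further step in hand: take off 3.0 kcal/mol, keep 1.5 kcal/mol as margin; at least four of five counted steps lay inside. On this step the rule predicts 42.0 kcal/mol, the calculation finds 41.7 kcal/mol, 0.3 kcal/mol away, inside the margin.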